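How do I get from `COc1cccc(/[C:1](C)=[S+:5]/[O-:4])c1.FC(F)(F)[C:7]#[CH:2]>>COc1cccc([C@@:1]2(C)[S:5][O:4][CH:2]=[C:7]2C(F)(F)F)c1` to a barrier, and what margin do I keep when I carry an estimate over to a further reaction of this kind?

Start with the bonds. C1-C7 and O4-C2 have to be made. C1-S5 drops to a single bond, C7-C2 drops to a double bond, and no bond breaks outright. The step drawn here, read from left to right, is a 1,3-dipolar cycloaddition of a sulfine (a thiocarbonyl oxide) to an alkyne.

Take the sulfine, `COc1cccc(/[C:1](C)=[S+:5]/[O-:4])c1`. C1 carries a methyl group and a benzene ring, and that ring bears a methoxy group meta to C1. C1 is double-bonded to S5. S5 holds a positive formal charge, and O4, singly bonded to S5, holds the negative one. C1 and O4 are the two ends of this three-atom unit, with S5 in the middle, and these two ends are the atoms that take the new bonds.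

The other molecule, `[CH:2]#[C:7]C(F)(F)F`, is a small alkyne. C7 and C2 are the two carbons of its triple bond. C2 bears a single hydrogen, and C7 bears a trifluoromethyl group. As drawn, C1 pairs with C7, the carbon holding the trifluoromethyl group, and O4 pairs with C2, the carbon holding the hydrogen. At the saddle point the five reacting atoms, C1, S5, O4, C2 and C7, form a ring.

The product is `COc1cccc([C@@:1]2(C)[S:5][O:4][CH:2]=[C:7]2C(F)(F)F)c1`. New in it is a five-membered ring of three carbons, one sulfur and one oxygen, and S5 and O4 carry no formal charge. C1 is now a stereocentre, holding the methyl group, the benzene ring, S5 and C7. The double bond of the ring joins C2, which keeps its hydrogen and now holds O4, to C7, which keeps its trifluoromethyl group.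

In this class two molecules meet at the saddle point; level, geometries and harmonic frequencies: B3LYP-D3(BJ)/def2-SVP; ideal gases, 298.15 K, 1 atm each; barriers count from the separated molecules. From electronic to Gibbs free energy a barrier adds three changes: zero-point energy, thermal enthalpy, and entropy times minus the temperature. In electronic energy 6.2 kcal/mol, in free energy 20.1 kcal/mol: this reaction's correction comes to +13.9 kcal/mol. Two molecules become one unit at the saddle point, so free motion turns into vibration: the entropy term alone comes to +13.3 kcal/mol. Four in five of 615 counted reactions of the class show a correction from +12.6 kcal/mol to +15.3 kcal/mol, median +13.8 kcal/mol; here it lies inside that range. Adding 13.8 kcal/mol to the electronic barrier of each of these reactions gave the one in free energy to within 1.5 kcal/mol in at least four cases in five: the margin to keep. 6.2 kcal/mol plus 13.8 kcal/mol makes 20.0 kcal/mol; computed: 20.1 kcal/mol; the gap, 0.1 kcal/mol, lies inside the margin. Oxidised sulfur needs a larger basis than def2-SVP. On the same geometries the more reliable ωB97M-V/def2-TZVP gives this step an electronic barrier of 16.7 kcal/mol.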